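What sits on the reacting atoms of the two molecules? The reaction as drawn is `CO[C:3]#[CH:4].N#CCO[BH:1]OCC#N>>CO/[CH:3]=[CH:4]/[B:1](OCC#N)OCC#N`.

As drawn, from left to right, this step is a hydroboration of an alkyne by a free monomeric borane, boron and hydrogen adding to one side over four centres.

Which groups stand at the two alkyne carbons? C3 carries a methoxy group through its oxygen atom, and C4, the terminal carbon, carries one hydrogen atom. The triple bond C4-C3 joins the two, and each of them has just one further neighbour.

What stands on boron? B1 has three neighbours: H1 and two oxygen atoms. Each oxygen bears a methylene group that ends in a cyano group, and no carbon is bonded directly to B1 in this molecule.

Which bonds change between these atoms? Two bonds form and one breaks. C4-B1 forms between the terminal carbon and boron. C3-H1 forms at the carbon that bears the methoxy group. B1-H1 breaks.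

What is new in the product? C4-C3 is drawn as a double bond. C3 now bears the former H1 beside its methoxy group, and C4 bears B1 beside its hydrogen atom. As drawn, the methoxy group and B1 lie on opposite sides of that double bond.

Measured from the separated molecules, the two barriers share one level, B3LYP-D3(BJ)/def2-SVP, which also gave geometries and harmonic frequencies; each gas counts as ideal, 1 atm, 298.15 K; in this class two molecules meet at the saddle point. A free energy of activation holds more than the electronic barrier: the changes in zero-point energy and thermal enthalpy, and the entropy change times minus the temperature. A correction of +13.7 kcal/mol leads from this step's barrier of 10.8 kcal/mol in electronic energy to 24.5 kcal/mol in free energy. By itself the entropy term is +14.0 kcal/mol: two molecules that moved freely are one unit at the saddle point, and that motion is now vibration. +13.5 kcal/mol is the median correction over 76 of the class's steps, and +10.9 kcal/mol to +14.5 kcal/mol holds four in five of them; the step told here lies inside that range. To estimate a further step of this class, add 13.5 kcal/mol to its electronic barrier and expect to be within 2.6 kcal/mol, as for at least four in five counted steps. Checked on this step itself: 24.3 kcal/mol from the rule, 24.5 kcal/mol from the calculation, a distance of 0.2 kcal/mol, inside the margin.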